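Question: which bonds change in this step, between which atoms, and what margin belongs on its computed barrier within its class?

In `[CH:4]#[N+:2][NH-:8].CC(C)N(C)[C:9]#[N:1]>>CC(C)N(C)[c:9]1[nH:8][n:2][cH:4][n:1]1`, one hydrogen sits on C4 and one on N8 of the nitrile imine, and C9 of the cyano group bears an amino nitrogen that carries a methyl group and an isopropyl group.

The step drawn here, read from left to right, is a 1,3-dipolar cycloaddition of a nitrile imine to a cyano group.

The nitrile imine is a chain of C4, N2 and N8, with a triple bond C4-N2, a formal positive charge on N2 and a formal negative charge on N8. The cyano group has its triple bond N1-C9. Two bonds form: C4-N1 joins the carbon end of the nitrile imine to the cyano nitrogen, and N8-C9 joins its nitrogen end to the cyano carbon. The reacting atoms form a ring of five atoms at the saddle point. The drawn product has a ring of three nitrogens and two carbons and carries no formal charge. In that ring, C9 stands between N1 and N8, and C4 stands between N1 and N2.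

Barriers are told in electronic energy, at B3LYP-D3(BJ)/def2-SVP; every structure stays as optimised in the gas phase; a solvent model changes the energy alone; barriers are heights above the separated molecules.

From the gas phase to a conductor-like polarizable continuum model of acetonitrile this step's barrier goes from 5.6 kcal/mol to 11.3 kcal/mol: the change of medium shifts the barrier by +5.7 kcal/mol.

Looking at all 48 counted steps of this class, the barrier shifts by a median of +3.7 kcal/mol, in eight of ten steps by +2.2 kcal/mol to +4.7 kcal/mol; this step, itself counted, lies above that span.

For a further step that belongs to this class, add 3.7 kcal/mol to the value in the gas phase, and the result estimates that step's barrier in the conductor-like model of acetonitrile; the margin that goes with the estimate is 1.5 kcal/mol (so far does the span reach from its median); the margin tells how well the one medium's barrier can stand in for the other's, nothing on the continuum model's accuracy.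

On the present step 5.6 kcal/mol plus 3.7 kcal/mol comes out at 9.3 kcal/mol, and the calculation in the conductor-like model of acetonitrile has 11.3 kcal/mol; the two lie 2.0 kcal/mol apart, outside the margin; with nothing added the gap would be 5.7 kcal/mol.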